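`N#Cc1ccc([N:8]=[N+:1]=[N-:4])cc1.C[C:5]([N+](=O)[O-])=[CH2:6]>>C[C@:5]1([N+](=O)[O-])[N:8](c2ccc(C#N)cc2)[N:1]=[N:4][CH2:6]1`

`C[N:8]=[N+:1]=[N-:4].C[C:5]([N+](=O)[O-])=[CH2:6]>>C[N:8]1[N:1]=[N:4][CH2:6][C@:5]1(C)[N+](=O)[O-]`

Taken from left to right as drawn, each of the two reactions is a 1,3-dipolar cycloaddition of an azide to an alkene.

In both reactions the left-hand side holds the same alkene: C5 carries a methyl group and a nitro group, and C6 is a methylene end, joined to C5 by a double bond. Beside it stands an azide, a chain of three nitrogen atoms in which N8 bears the substituent, N1 in the middle has a formal positive charge and N4 at the open end has a formal negative charge. The right-hand side of each reaction is a single molecule with a ring of five atoms: N8, N1, N4, C6 and C5. Two bonds form, N8-C5 and N4-C6, and they close that ring. C5-C6 drops to a single bond, and N8-N1 drops to a single bond. Every pair of atoms bonded on the left-hand side is still bonded on the right-hand side. The formal charges on N1 and N4 are gone, and C5 now bears four different groups: the methyl group, the nitro group, N8 and C6. The one group changed is the substituent on N8: a 4-cyanophenyl group in the 4-cyanophenyl member and a methyl group in the methyl member. On each side of each reaction it sits directly on N8, an atom whose bonds change. In the 4-cyanophenyl member a ring carbon is the atom bonded to N8, and the cyano group stands further off, at the para position of that benzene ring.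

Lower means further towards the negative; at 1.0 kcal/mol or less apart, two reaction energies are too close to call; for both members the reaction energy is taken between the separate, relaxed molecules of the two sides, right-hand side less left-hand side; reactants and products keep their gas-phase structures, and the solvent model is applied to these in a single-point calculation; the four reaction energies are electronic energies, computed at B3LYP-D3(BJ)/def2-SVP. The 4-cyanophenyl member has a reaction energy of -26.8 kcal/mol in the gas phase, the methyl member one of -29.8 kcal/mol; the two differ by 3.0 kcal/mol, with the methyl member the lower. For the reaction energy in a conductor-like polarizable continuum model of acetonitrile the calculation returns -27.2 kcal/mol for the 4-cyanophenyl member and -30.4 kcal/mol for the methyl member; the methyl member's reaction energy is the lower of the two, by 3.2 kcal/mol. The methyl member's reaction energy less the 4-cyanophenyl member's equals the energy of an exchange on paper, in which the methyl member's reaction runs forwards and the 4-cyanophenyl member's backwards. The shifts from the gas phase to the conductor-like model of acetonitrile are -0.4 kcal/mol (the 4-cyanophenyl member) and -0.6 kcal/mol (the methyl member); that takes the difference from -3.0 kcal/mol to -3.2 kcal/mol: a change of 0.2 kcal/mol. From 758 reactions of this class 837 pairs were formed and counted: by size, reaction energies shift by 1.0 kcal/mol in the median and differences change by 0.5 kcal/mol; eight in ten differences change by no more than 1.3 kcal/mol; of 574 pairs with a lower member in the gas phase, that member is still the lower in the conductor-like model of acetonitrile in 505, the other one in 8, and the call is too close in 61; this pair was itself counted for the class. Looking ahead to the next pair of this class, take the difference in the conductor-like model of acetonitrile to be its value in the gas phase: within 1.3 kcal/mol of that value eight times out of ten; in 505 of the 574 ranked pairs the lower member stays the same; a difference changes by 0.5 kcal/mol in the median, a reaction energy on its own shifts by 1.0 kcal/mol: at least twice as much; the accuracy of the continuum model is not what these counts test. This pair's own difference changes by 0.2 kcal/mol between the two settings, within the rule's 1.3 kcal/mol; the ranking is the same both times: the methyl member lies lower in the gas phase and in the conductor-like model of acetonitrile.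

How often such an estimate holds was counted on some computed cases of the class; for further cases it may hold less often.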